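Question: how high is the barrier of the step `COc1cccc[c:1]1[O:2]/[C:5](C)=[N:3]/C>>COc1cccc[c:1]1[N:3](C)[C:5](C)=[O:2]`, and what does its transition state look like?

The forecaster could see the structures, the bonds that change, the level and the medium; it could see no number of the calculation.

The step drawn here, read from left to right, is a Chapman rearrangement.

In the drawn reactant, C1 is a ring carbon bearing O2, and the neighbouring ring carbon bears a methoxy group. O2 is joined to C5, which carries a methyl group and a double bond to N3, and N3 carries a methyl group of its own. In the drawn product, N3 is bonded to C1, to its methyl group and to C5, while O2 is bonded to C5 alone. C1-N3 forms and C1-O2 breaks. C5-N3 drops to a single bond, and O2-C5 rises to a double bond.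

The forecaster pictured N3 attacking C1 on the side where O2 already sits. It reasoned that this would be an attack at an unactivated ring carbon. It argued that no electron-withdrawing group would be there to stabilise negative charge at C1. The forecaster reasoned that the methoxy group would push electron density into the ring and make C1 less willing to accept N3. The forecaster concluded that the climb would be difficult. The forecaster expected C1-N3 and C1-O2 to be long at the transition state and close to each other in length, since the making and the breaking would be coupled. The forecaster reasoned that a downhill step would pull the transition state toward the reactant. It concluded that the coupled motion would keep the transition state central.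

Now to the calculation. What follows is electronic energy with zero-point energy at ωB97M-V/def2-TZVP on geometries from B3LYP-D3(BJ)/def2-SVP in the gas phase wherever nothing else is named, with each barrier counted from the minimum at the reactant end of the path.

How many stages does the path have? The path has a single stage.

The overall change comes to a reaction energy of -17.5 kcal/mol in electronic energy with zero-point energy between the minima at the two ends of the path at ωB97M-V/def2-TZVP//B3LYP-D3(BJ)/def2-SVP in the gas phase.

How high is the climb? In the calculation, the barrier in electronic energy with zero-point energy above the minimum at the reactant end of the path in the gas phase, always with the saddle point and the minima on both sides as optimised at B3LYP-D3(BJ)/def2-SVP, comes to 40.0 kcal/mol at B3LYP-D3(BJ)/def2-SVP, 43.6 kcal/mol at M06-2X/def2-TZVP, 38.5 kcal/mol at PBE0-D3(BJ)/def2-SVP, 40.5 kcal/mol at ωB97X-D/6-311+G(d,p) and 40.8 kcal/mol at ωB97M-V/def2-TZVP. The blind forecast of 42.0 kcal/mol for the barrier in electronic energy with zero-point energy above the minimum at the reactant end of the path at ωB97M-V/def2-TZVP//B3LYP-D3(BJ)/def2-SVP in the gas phase came out 1.2 kcal/mol too high, which counts as a hit.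

Next come the two bonds that the drawing says must change, beginning with the one to oxygen. The path opens with C1-O2 measuring 1.38 Å at the reactant end of the path. The optimised structure of the saddle point has C1-O2 measuring 1.70 Å at the transition state. The forecast of 1.90 Å for C1-O2 came out 0.20 Å too long.

On the nitrogen side, the same structure has C1-N3 measuring 1.83 Å. The forecast of 1.95 Å for C1-N3 came out 0.12 Å too long, which counts as a hit. The path closes with C1-N3 measuring 1.43 Å at the product end of the path.

Lengths alone leave open how much bonding remains in each partial bond, so the electronic description comes next. Bond orders are Wiberg bond orders in the IAO basis and charges are IAO charges, at B3LYP-D3(BJ)/def2-SVP.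

The computed saddle point carries a C1-N3 bond order of 0.51 at the transition state and a C1-O2 bond order of 0.58. Around C5, it carries an O2-C5 bond order of 1.27 and a C5-N3 bond order of 1.56.

The two heteroatoms can be followed along the path as well. N3 carries -0.33 e on N3 at the reactant end of the path and -0.22 e on N3 at the transition state. O2 carries -0.33 e on O2 at the reactant end of the path and -0.39 e on O2 at the transition state.

What remains is the position of the saddle point on the path. C1-N3 stands at 51% of its change in bond order, and C1-O2 stands at 41% of its change in bond order. On average the two forming and breaking bonds stand at 46% of their change in bond order. The balance of the two bonds is given by a synchronicity of 0.89 at the transition state. The blind forecast that the transition state would be central holds: the saddle point is central.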